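Exam question: trace the reaction `C1CC[CH:8]=[N+:9]([O-:6])C1.C/[CH:3]=[CH:7]\CC#N>>C[C@H:3]1[C@@H:8]2CCCC[N:9]2[O:6][C@H:7]1CC#N` along its path from the reactant end onward, and state where its transition state lies and how high its barrier is.

Answer: the reactant end of the path holds the two partners, `C1CC[CH:8]=[N+:9]([O-:6])C1` and `C/[CH:3]=[CH:7]\CC#N`. One of them is a six-membered ring in which N9 is double-bonded to the ring carbon C8 and also carries O6. N9 bears the positive formal charge and O6 the negative one. C8 carries one hydrogen. The other partner has a double bond between C3 and C7; C3 bears a methyl group, and C7 bears a methylene group that carries the cyano group.

The step drawn here, read from left to right, is a 1,3-dipolar cycloaddition of a nitrone to an alkene.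

As drawn, two bonds form: C8-C3 and O6-C7. C8-N9 drops to a single bond, and C3-C7 drops to a single bond. O6 stays bonded to N9 and takes C7 as its second neighbour. The new ring runs through O6, N9, C8, C3 and C7. The drawn product, `C[C@@H:3]1[C@H:7](CC#N)[O:6][N:9]2CCCC[C@@H:8]12`, has a five-membered ring fused to the six-membered one. N9 and O6 carry no formal charge there. C3 keeps its methyl group, and C7 keeps the methylene group with the cyano group. The path traced here passes through a transition state of exo shape.

The setting, unless another is named: electronic energy, B3LYP-D3(BJ)/def2-SVP, the gas phase, with a barrier measured from the complex of the two partners. Bond orders are Wiberg bond orders in the IAO basis.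

The atoms to watch are C8 and C3 on one side of the ring being built, O6 and C7 on the other. At 24% of the stretch of the path in which the bonds change, the electronic energy at B3LYP-D3(BJ)/def2-SVP in the gas phase is 9.9 kcal/mol above the complex of the two partners, with C8-C3 at 2.52 Å (bond order 0.11), O6-C7 at 2.37 Å (0.12).

Where on the path does the transition state lie? The transition state lies at 51% of the stretch of the path in which the bonds change.

How high does it stand? The calculation gives a barrier of 14.6 kcal/mol at B3LYP-D3(BJ)/def2-SVP in the gas phase, in electronic energy, above the complex of the two partners. Beside it stands a barrier of 17.4 kcal/mol at ωB97M-V/def2-TZVP//B3LYP-D3(BJ)/def2-SVP in the gas phase, in electronic energy, above the complex of the two partners.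

Is this transition state early or late? Early or late is judged here by the bond orders: on average the two forming bonds have come 38% of their way at the transition state (early under 40%, late over 60%), which makes it early; the place on the way, in per cent of the stretch, is a second measure.

The path runs in one stage.

The bonds to read once more are C8-C3 and O6-C7. At 99% of the stretch of the path in which the bonds change, the electronic energy at B3LYP-D3(BJ)/def2-SVP in the gas phase is 13.3 kcal/mol below the complex of the two partners, with C8-C3 at 1.62 Å (bond order 0.93), O6-C7 at 1.58 Å (0.86).

The path goes on beyond the point at 99% of that stretch: the energy there is still 7.2 kcal/mol above the minimum at the product end of the path. The step has a reaction energy of -20.5 kcal/mol at B3LYP-D3(BJ)/def2-SVP in the gas phase, in electronic energy, between the minima at the two ends of the path.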